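We begin with what the forecaster could see: the structures, the bonds that change, the level, the medium and the question asked of it. It saw no number of the calculation, neither an energy nor a distance. So let us put on the board exactly what it had: `c1ccc([N+:2](=[CH2:1])[O-:3])cc1.C/[CH:4]=[CH:7]/C>>C[C@H:4]1[CH2:1][N:2](c2ccccc2)[O:3][C@@H:7]1C`. As drawn, from left to right, this step is a 1,3-dipolar cycloaddition of a nitrone to an alkene. Partner A is `[CH2:1]=[N+:2]([O-:3])c1ccccc1`, which bears C1, N2 and O3, and partner B is `C/[CH:4]=[CH:7]/C`, which bears C4 and C7.

We read the drawing first. C1 is the methylene end of the nitrone, N2 carries the phenyl ring and the positive formal charge, and O3 carries the negative one. C4 and C7 each carry one methyl group. Two bonds form, C1-C4 and O3-C7. C1-N2 drops to a single bond, and so does C4-C7. The product is a ring of five atoms: C1, N2, O3, C7 and C4.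

Now we follow the forecaster's reasoning. The forecaster judged C1 to be the more open end of the dipole and mistook it for the more nucleophilic one, which in a nitrone is the oxygen. It reasoned that the bond to C4 should run ahead of O3-C7. The forecaster reasoned that the two alkene ends would not differ electronically, since each bears one methyl group. It expected the difference between the two new bonds to come from the dipole. The forecaster expected C1-C4 to be the shorter forming bond at the saddle point and O3-C7 the longer. It pictured a transition state central on the path. The forecaster thought the methyl groups would hinder the approach slightly. It reasoned that the loss of translational and rotational freedom should raise the barrier in free energy further. The forecaster concluded that both effects would push the barrier up.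

Now we turn to the calculation. The path runs in one stage. The optimised structure has C1-C4 measuring 2.18 Å at the transition state. The forecast of 2.20 Å for C1-C4 turned out 0.02 Å too long, which counts as a hit. At the oxygen end of the new ring, the same structure has O3-C7 measuring 2.23 Å. The forecast of 2.32 Å for O3-C7 turned out 0.09 Å too long, which counts as a hit. For scale, the finished ring has C1-C4 measuring 1.55 Å at the product end of the path and O3-C7 measuring 1.45 Å.

Distances alone leave us short, so we need a yardstick: bond orders are Wiberg bond orders in the IAO basis and charges are IAO charges, at B3LYP-D3(BJ)/def2-SVP. The two new contacts stand at a bond order of 0.37 for C1-C4 at the transition state and a bond order of 0.28 for O3-C7. Elsewhere in the ring we find a bond order of 1.34 for C1-N2, a bond order of 1.53 for C4-C7 and a bond order of 1.21 for N2-O3. C1-C4 has covered 38% of the way to its product bond order, and O3-C7 has covered 30% of the way to its product bond order. The two forming bonds have made 34% of their change in bond order on average. The blind forecast that the transition state would be central does not hold: the saddle point is early.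

What passes between the partners? Turning to the frontier orbitals, the gap from the HOMO of partner B to the LUMO of partner A at B3LYP-D3(BJ)/def2-SVP, 5.0 eV, is smaller than the gap from the HOMO of partner A to the LUMO of partner B at B3LYP-D3(BJ)/def2-SVP, 6.8 eV. As for the charge itself, partner B has given up 0.07 e of charge at the transition state, and partner A has taken up 0.07 e of charge at the transition state.

That leaves the energies, and we fix the convention before writing any of them down: unless something else is named, barriers are counted from the complex of the two partners and given in free energy (low modes after Grimme, 1 M), in the gas phase, at ωB97M-V/def2-TZVP//B3LYP-D3(BJ)/def2-SVP. Across the whole step the calculation gives a -28.8 kcal/mol reaction energy in free energy (low modes after Grimme, 1 M) between the minima at the two ends of the path at ωB97M-V/def2-TZVP//B3LYP-D3(BJ)/def2-SVP in the gas phase. We can also split the climb into the price of bending each partner and the attraction between them. The 10.6 kcal/mol of electronic energy to distort partner A, the 7.5 kcal/mol of electronic energy to distort partner B and the electronic interaction energy of -14.3 kcal/mol between them add up to the barrier of 3.8 kcal/mol in electronic energy above the separated molecules at B3LYP-D3(BJ)/def2-SVP in the gas phase. Back on the free-energy scale, the calculation arrives at a barrier that comes to 17.3 kcal/mol in free energy (low modes after Grimme, 1 M) above the complex of the two partners at ωB97M-V/def2-TZVP//B3LYP-D3(BJ)/def2-SVP in the gas phase. The blind forecast of 22.0 kcal/mol for the barrier in free energy (low modes after Grimme, 1 M) above the complex of the two partners at ωB97M-V/def2-TZVP//B3LYP-D3(BJ)/def2-SVP in the gas phase turned out 4.7 kcal/mol too high.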